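`CC(C)/[CH:9]=[S+:5]/[O-:4].C[C:7](c1ccoc1)=[CH2:2]>>CC(C)[C@H:9]1[S:5][O:4][CH2:2][C@@:7]1(C)c1ccoc1`

`CC(C)/[CH:9]=[S+:5]/[O-:4].CC[C:7](C)=[CH2:2]>>CC[C@:7]1(C)[C@H:9](C(C)C)[S:5][O:4][CH2:2]1`

Each of the two reactions drawn here, read from left to right, is a 1,3-dipolar cycloaddition of a sulfine (a thiocarbonyl oxide) to an alkene.

The 3-furyl member and the ethyl member share one sulfine: C9 bears an isopropyl group and a hydrogen and is double-bonded to S5, which bears a formal positive charge and is joined to O4, which bears a formal negative charge. Each alkene has a terminal methylene carbon, C2, double-bonded to C7, and C7 bears a methyl group. In both reactions two bonds form, C9-C7 and O4-C2, and the sulfine's three-atom unit of C9, S5 and O4 adds across the alkene. C9-S5 and C7-C2 each drop to a single bond. The one group that is changed stands on C7: the 3-furyl member has there a five-membered ring of four carbons and one oxygen, attached through a ring carbon that is not adjacent to that oxygen, and the ethyl member has an open ethyl chain. C7 gains a bond, and the varied group sits directly on it. Each product is a saturated five-membered ring running through C9, S5, O4, C2 and C7, with sulfur and oxygen adjacent and no formal charges. In it C7 bears the methyl group and the varied group, C9 keeps the isopropyl group and its hydrogen, and both centres are drawn with a defined configuration.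

For either member a barrier is the height above the separated molecules; which barrier is the lower is said only for gaps over 1.0 kcal/mol; the energies in both media rest on the geometries optimised in the gas phase; electronic energy and the level B3LYP-D3(BJ)/def2-SVP apply to every barrier here.

The 3-furyl member's barrier stands at 8.6 kcal/mol and the ethyl member's at 12.5 kcal/mol in the gas phase; between the two lies a gap of 3.9 kcal/mol, the 3-furyl member being the lower.

In a conductor-like polarizable continuum model of toluene, the 3-furyl member has a barrier of 10.3 kcal/mol and the ethyl member one of 13.6 kcal/mol: the 3-furyl member has the lower barrier, by 3.3 kcal/mol.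

The barriers move by +1.7 kcal/mol for the 3-furyl member and by +1.1 kcal/mol for the ethyl member between the gas phase and the conductor-like model of toluene: the gap (the ethyl member's barrier less the 3-furyl member's) goes from +3.9 kcal/mol to +3.3 kcal/mol and so moves by 0.6 kcal/mol.

Over 450 counted pairs, made of 356 reactions of this class, a single barrier moves by a median of 1.2 kcal/mol, the gap of a pair by a median of 0.3 kcal/mol, signs left aside; eight of ten gaps stay within 0.6 kcal/mol; the order that is called in the gas phase, in 302 pairs, stands in the conductor-like model of toluene in 277, is turned round in none and is too close to call in 25; the class's count takes in this pair too.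

As for a further pair of this class, the estimate of the gap in the conductor-like model of toluene is the gap in the gas phase, to within 0.6 kcal/mol in eight cases of ten; a barrier by itself moves by 1.2 kcal/mol in the median, at least twice as far as a gap (0.3 kcal/mol); these numbers leave aside how near the continuum model comes to the truth.

For this pair the gap's move is 0.6 kcal/mol: within the 0.6 kcal/mol that covers eight cases of ten; and the order stands: the lower barrier is the 3-furyl member's in the gas phase and in the conductor-like model of toluene.

How often such an estimate holds was counted on some computed cases of the class; for further cases it may hold less often.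

The def2-SVP basis is too small for the bonds of oxidised sulfur. B3LYP-D3(BJ)/def2-SVP puts the gas-phase barriers too low: on the same geometries ωB97M-V/def2-TZVP gives 20.7 kcal/mol for the 3-furyl member and 24.1 kcal/mol for the ethyl member.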